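`O=[C:9]=[CH:5]Cl.Fc1cc(F)cc([CH:2]=[O:1])c1>>O=[C:9]1[C@@H:5](Cl)[C@@H:2](c2cc(F)cc(F)c2)[O:1]1`

`O=[C:9]=[CH:5]Cl.COC(OC)[CH:2]=[O:1]>>COC(OC)[C@@H:2]1[C@H:5](Cl)[C:9](=O)[O:1]1`

The two reactions shown share their class: either one, taken from left to right as drawn, is a [2+2] cycloaddition of a ketene with a carbonyl compound to a beta-lactone.

The 3,5-difluorophenyl member and the dimethoxymethyl member have the same ketene on the left-hand side: C9 stands between a terminal oxygen and C5, and C5 bears the chlorine and one hydrogen. Beside the ketene, each left-hand side has an aldehyde, in which C2 is doubly bonded to O1 and bears one hydrogen. Each right-hand side is a single molecule, a beta-lactone with a four-membered ring. In both reactions the right-hand side has two bonds that the left-hand side lacks, C5-C2 and C9-O1. C5-C9 drops to a single bond, and C2-O1 drops to a single bond. The one group that is changed stands on C2, an atom whose bonds change, and it stands there on both sides of each reaction. In the 3,5-difluorophenyl member it is a benzene ring with two fluorine atoms, each meta to the ring carbon attached to C2. In the dimethoxymethyl member it is a carbon attached to C2 that bears one hydrogen and two methoxy groups. The fluorine atoms and the methoxy groups lie further off, one atom or more removed from the atoms whose bonds change.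

Which member has the lower, that is the more negative, reaction energy is said only for differences above 1.0 kcal/mol; the same structures, those optimised at B3LYP-D3(BJ)/def2-SVP, are used at both levels; either member's reaction energy is a difference between the separate, relaxed molecules of the two sides: right-hand side less left-hand side; what is compared throughout is the electronic reaction energy in the gas phase.

At M06-2X/def2-TZVP the 3,5-difluorophenyl member shows a reaction energy of -32.9 kcal/mol, the dimethoxymethyl member one of -38.5 kcal/mol: the dimethoxymethyl member is lower in reaction energy by 5.6 kcal/mol.

For the reaction energy at ωB97M-V/def2-TZVP the calculation returns -34.8 kcal/mol for the 3,5-difluorophenyl member and -40.3 kcal/mol for the dimethoxymethyl member; the difference comes to 5.5 kcal/mol, and the lower value belongs to the dimethoxymethyl member.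

The difference, the dimethoxymethyl member's reaction energy less the 3,5-difluorophenyl member's, is itself a reaction energy: that of a formal exchange, the dimethoxymethyl member's reaction run forwards and the 3,5-difluorophenyl member's run backwards.

The step from M06-2X/def2-TZVP to ωB97M-V/def2-TZVP changes the reaction energy of the 3,5-difluorophenyl member by -1.9 kcal/mol and that of the dimethoxymethyl member by -1.8 kcal/mol: the difference goes from -5.6 kcal/mol to -5.5 kcal/mol, a change of 0.1 kcal/mol.

The count for this class covers 461 pairs built from 357 reactions: a pair's difference changes by a median of 0.3 kcal/mol, against 1.6 kcal/mol for a reaction energy alone, both as sizes; in eight pairs out of ten the change is 0.5 kcal/mol or less; of 388 pairs with a lower member at M06-2X/def2-TZVP, that member is still the lower at ωB97M-V/def2-TZVP in 384, the other one in none, and the call is too close in 4; this pair was itself counted.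

In the case of one more pair from this class, carry the difference at M06-2X/def2-TZVP over unchanged; eight times out of ten the difference at ωB97M-V/def2-TZVP lies within 0.5 kcal/mol of that; the ranking is kept in 384 of 388 ranked pairs; single reaction energies are shifted at least twice as much, 1.6 kcal/mol against 0.3 kcal/mol in the median; agreement between the two settings is counted; the accuracy of either level is a separate matter.

Held against that rule, this pair's difference changes by 0.1 kcal/mol, within the rule's 0.5 kcal/mol; and the dimethoxymethyl member keeps the lower reaction energy from M06-2X/def2-TZVP to ωB97M-V/def2-TZVP.

How often such an estimate holds was counted on some computed cases of the class; for further cases it may hold less often.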